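Start with the ring of six atoms that the reacting atoms form at the saddle point of this step, and take its members from the reaction as drawn: `C[C:3]([O:2][CH2:5][C:4](c1ccc(F)cc1)=[CH2:8])=[S:6]>>C[C:3](=[O:2])[S:6][CH2:8][C:4](c1ccc(F)cc1)=[CH2:5]`. Going round, you meet S6, C3, O2, C5, C4 and C8, and C8 joins back to S6 through the bond being made.

As drawn, from left to right, this step is a concerted [3,3] rearrangement of an O-allylic thiono compound to the S-allylic thiolo compound.

What is the molecule on the left? It is a thiono ester. C3 carries a methyl group, a double bond to S6 and a single bond to O2, and O2 is tied to the methylene carbon C5. From C5 the chain goes on to C4, which has a double bond to the terminal methylene carbon C8.

And the molecule on the right? It is a thiolo ester. C3 keeps its methyl group, but now it has a double bond to O2 and a single bond to S6. S6 is tied to the methylene carbon C8, C8 is tied to C4, and C4 has a double bond to C5, which is now the terminal methylene carbon.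

Which bonds form and which break? You will find one of each. S6-C8 forms. O2-C5 breaks.

What becomes of the bonds between them? Compare the two drawings and you can read that off as well. C3-O2 rises to a double bond, and S6-C3 drops to a single bond. On the other side, C5-C4 rises to a double bond, and C4-C8 drops to a single bond. Where does the three-carbon unit C5, C4, C8 end up? You see it tied through C5 to oxygen on the left and through C8 to sulfur on the right.

Now look at what the reacting atoms bear. C4 carries a para-fluorophenyl group, on both sides of the arrow, with the fluorine at the para position of that group. C3 carries the methyl group, also on both sides. C5 and C8 each have two hydrogens, in the reactant and in the product, and neither bears a further substituent. O2 and S6 carry nothing beyond the bonds you have just gone through.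

How far a bond has come means the share that it has made of its change in Wiberg bond order between the path's two ends; energies are electronic, at B3LYP-D3(BJ)/def2-SVP, in the gas phase, counted from the minimum at the reactant end of the path. The transition state computed for this step is a chair.

29.0 kcal/mol is the barrier, -11.6 kcal/mol the reaction energy.

The saddle point in numbers: S6-C8 2.59 Å (bond order 0.29) and O2-C5 1.89 Å (bond order 0.44).

There the two forming and breaking bonds have come 40% of their way on the mean; in its class, 205 steps computed alike, the median is 42% and eight of ten lie between 40% and 44%: this step lies at the lower edge of that span, within a point of its end.

Of these steps the half with a reaction energy of -11.7 kcal/mol or under has its saddle points at a median of 41%, the other half at 43%: 2 points apart, the more downhill half the less far along, but step by step the tie is weak (a correlation of +0.47 between reaction energy and progress; under +0.50): in this class the two halves do not part clearly; this step is of the less downhill half.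

Beside two other classes computed alike, from the most downhill on, each with its median reaction energy and the median of how far the bonds have come at its saddle points: 58 steps of the kind a 1,3-dipolar cycloaddition of an azomethine imine to an alkyne: -58.4 kcal/mol, 24%; this step's own class, 205 steps: -11.7 kcal/mol, 42%; 54 steps of the kind a [2+2] cycloreversion of a 4-alkylidene beta-lactone to two ketenes: +24.5 kcal/mol, 57%.

Over the steps of this step's class the bond in S6-C8's place is the further along at the saddle point in 0 of every 100, the one in O2-C5's place in 77; in 23 the two are level or no call can be made; in this step O2-C5 is the further along.

A next step of this step's class has 2 points to allow for around the class's median: eight of ten or more of its steps keep within that.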